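Let us start with the bonds to be made and broken, and you can read them off the labels of `COc1ccc([C:7]#[N+:3][CH2-:5])cc1.CC[C:4]#[CH:1]>>CC[C:4]1=[CH:1][C:7](c2ccc(OC)cc2)=[N:3][CH2:5]1`. As drawn, from left to right, this step is a 1,3-dipolar cycloaddition of a nitrile ylide to an alkyne. Which bonds are they? C7-C1 forms and C5-C4 forms, two new bonds in all, and C1-C4 drops to a double bond; nothing breaks outright.

What do you have on the left? Take the nitrile ylide `[CH2-:5][N+:3]#[C:7]c1ccc(OC)cc1` and walk along its chain of three atoms. N3 in the middle bears the formal positive charge, and C5 bears the formal negative one. C5 is a methylene end with two hydrogens, held to N3 by a single bond. C7 is the other end, joined to N3 by a triple bond, and it carries a phenyl ring with a methoxy group in the para position. The two ends of that chain, C7 and C5, are the atoms that take up the new bonds.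

Now the partner. The alkyne `[CH:1]#[C:4]CC` brings C1 and C4, joined by a triple bond. C1 is the terminal carbon and bears one hydrogen; C4 bears an ethyl group. Which end goes where? As drawn, the aryl-bearing C7 meets the hydrogen-bearing C1, and the methylene carbon C5 meets the ethyl-bearing C4.

What is new in the product `CC[C:4]1=[CH:1][C:7](c2ccc(OC)cc2)=[N:3][CH2:5]1`? It has a five-membered ring of C1, C4, C5, N3 and C7, with one double bond between C1 and C4 and another between C7 and N3, and it carries no formal charge. C1 keeps its hydrogen, C4 its ethyl group and C7 its phenyl ring, and C5 is now a ring methylene.

Gas phase, electronic energies, barriers from the separated molecules; the geometries come from B3LYP-D3(BJ)/def2-SVP. Between B3LYP-D3(BJ)/def2-SVP and ωB97M-V/def2-TZVP this step's barrier moves by +2.8 kcal/mol: from 7.2 kcal/mol to 10.0 kcal/mol. For that change the class's median is +2.9 kcal/mol over 50 steps computed alike; eight of ten lie between +2.4 kcal/mol and +4.6 kcal/mol; this step lies inside that span. The barrier at B3LYP-D3(BJ)/def2-SVP with the class's median added came within 1.7 kcal/mol of the barrier at ωB97M-V/def2-TZVP in eight of ten or more of these steps: allow for as much on a next step of the class. On this step itself 7.2 kcal/mol with the median added gives 10.1 kcal/mol, 0.1 kcal/mol from the 10.0 kcal/mol at ωB97M-V/def2-TZVP: within that allowance; with nothing added the two barriers lie 2.8 kcal/mol apart; this step is itself among the 50 steps counted.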